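`FC(F)(F)OC/[C:9](=[O+:3]/[O-:1])[CH2:4]OC(F)(F)F`

One bond has to be made and one has to be broken: H4-O1 forms and H4-C4 breaks. The case under discussion is drawn as `FC(F)(F)OC/[C:9](=[O+:3]/[O-:1])[CH2:4]OC(F)(F)F>>FC(F)(F)OC/[C:9]([O:3][OH:1])=[CH:4]/OC(F)(F)F`. The step drawn here, read from left to right, is a 1,4-shift of a hydrogen from the syn alkyl group of a carbonyl oxide to its end oxygen.

The structures already say a good deal about what must change. On the left, C9 is joined to O3 by a double bond, O3 bears the formal positive charge, and O1, attached to O3, bears the formal negative charge. C4 is a methylene carbon bound to C9; it carries H4, a second hydrogen and an oxygen bearing a trifluoromethyl group. C9 holds a further arm of the same kind, a methylene carbon with its own trifluoromethyl-substituted oxygen, and this arm appears unchanged on both sides of the arrow.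

On the right, O1 carries the former H4, the two formal charges are gone, and O3 stands between C9 and O1 as before. C4 keeps one hydrogen and its oxygen substituent. The double bond is now drawn between C4 and C9, so C4-C9 rises to a double bond while C9-O3 drops to a single bond. Both sides contain the same atoms, and no partner enters: the whole change takes place within one molecule.

Throughout, the level is B3LYP-D3(BJ)/def2-SVP in the gas phase and the energies are given in electronic energy, unless something else is named; a barrier is counted from the minimum at the reactant end of the path. Likewise, the charges are IAO charges and the bond orders are of Wiberg's kind, in the IAO basis.

The atoms to watch are H4, its present neighbour C4 and its future neighbour O1. Where do these three stand at the opening of the stretch in which the bonds change? 4% into the stretch of the path in which the bonds change, the electronic energy at B3LYP-D3(BJ)/def2-SVP in the gas phase stands at 7.2 kcal/mol above the minimum at the reactant end of the path; H4-O1 is 1.89 Å long (bond order 0.07), H4-C4 is 1.11 Å long (0.85).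

Attention then moves to the saddle point between C4 and O1. Where does the transition state lie? The transition state lies at 41% of the stretch of the path in which the bonds change. How long are H4-O1 and H4-C4 there? 41% into the stretch of the path in which the bonds change, the electronic energy at B3LYP-D3(BJ)/def2-SVP in the gas phase stands at 23.0 kcal/mol above the minimum at the reactant end of the path; H4-O1 is 1.30 Å long (bond order 0.43), H4-C4 is 1.40 Å long (0.45).

How high is the climb to this saddle point? The calculation gives a barrier of 23.0 kcal/mol in electronic energy above the minimum at the reactant end of the path at B3LYP-D3(BJ)/def2-SVP in the gas phase. Beside it stands a barrier of 21.0 kcal/mol in electronic energy above the minimum at the reactant end of the path at ωB97M-V/def2-TZVP//B3LYP-D3(BJ)/def2-SVP in the gas phase.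

How far have the bond changes come at the transition state? Judged by how far the bond changes have come at the transition state, 50% on average (under 40% early, over 60% late), the transition state is central; the per cent of the stretch says where it lies on the way, which is another measure. The path has a single stage.

Beyond the saddle point, H4 remains the atom to watch. Where do H4-O1 and H4-C4 stand towards the close of the stretch? 97% into the stretch of the path in which the bonds change, the electronic energy at B3LYP-D3(BJ)/def2-SVP in the gas phase stands at 5.5 kcal/mol above the minimum at the reactant end of the path; H4-O1 is 0.99 Å long (bond order 0.80), H4-C4 is 2.02 Å long (0.06). The point at 97% of that stretch is not the path's end: its energy stands 26.1 kcal/mol above the minimum at the product end of the path. The step as a whole has a reaction energy of -20.6 kcal/mol in electronic energy between the minima at the two ends of the path at B3LYP-D3(BJ)/def2-SVP in the gas phase.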